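Start with the groups on the reacting atoms in the reaction as drawn: `CC(=O)[N-:4]/[N+:6](C)=[N:5]/C.CC(=O)O[CH:8]=[CH2:2]>>CC(=O)O[C@H:8]1[N:5](C)[N:6](C)[N:4](C(C)=O)[CH2:2]1`. The step drawn here, read from left to right, is a 1,3-dipolar cycloaddition of an azimine to an alkene. The azimine `C/[N:5]=[N+:6](\C)[N-:4]C(C)=O` is an open chain of three nitrogens. N4 at one end carries an acetyl group and the formal negative charge. N6 in the middle carries a methyl group and the formal positive charge. N5 at the other end carries a methyl group of its own and is joined to N6 by a double bond, while N4 and N6 share a single bond. The alkene `[CH2:2]=[CH:8]OC(C)=O` is vinyl acetate. Its two carbons differ: C8 carries one hydrogen and the oxygen of the acetate group, and C2 is a methylene end with two hydrogens. Both reacting ends of the pair thus have a carbonyl group nearby: the acetyl carbonyl is bonded directly to N4, and the acetate carbonyl stands one oxygen away from C8.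

Now the bonds. N5, the nitrogen with the methyl group, bonds to C8, the carbon with the acetate: N5-C8 forms. N4, the nitrogen with the acetyl group, bonds to the methylene carbon: N4-C2 forms. N5-N6 drops to a single bond, and C8-C2 drops to a single bond. The transition state has the exo shape. The product `CC(=O)O[C@@H:8]1[CH2:2][N:4](C(C)=O)[N:6](C)[N:5]1C` is neutral and holds a new five-membered ring of three nitrogens and two carbons, in which C8 is a stereocentre bearing the acetate and one hydrogen.

Electronic energies in the gas phase, barriers from the separated molecules; both levels on geometries from B3LYP-D3(BJ)/def2-SVP. From B3LYP/def2-SVP to B3LYP-D3(BJ)/def2-SVP this step's barrier goes from 14.2 kcal/mol to 3.4 kcal/mol: by -10.8 kcal/mol. Its class, 154 steps computed alike, has a median of -10.3 kcal/mol for that change, with eight of ten from -11.6 kcal/mol to -8.5 kcal/mol: this step lies inside that span. A next step of this class computed alike: its barrier at B3LYP/def2-SVP plus the class's median, give or take 1.8 kcal/mol, is what to expect at B3LYP-D3(BJ)/def2-SVP: it held in eight of ten or more of these steps. On this step itself 14.2 kcal/mol with the median added gives 3.9 kcal/mol, 0.5 kcal/mol from the 3.4 kcal/mol at B3LYP-D3(BJ)/def2-SVP: within that allowance.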